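A fluorine atom and a methoxy group sit on reacting atoms in the reaction as drawn: `O=c1o[cH:6][cH:1][cH:3][c:8]1F.CO[C:2]#[C:5]C>>CO[C:2]1=[C:5](C)[C@:8]2(F)C(=O)O[C@H:6]1[CH:1]=[CH:3]2`. As drawn, from left to right, this step is a Diels-Alder reaction of a 2-pyrone with an alkyne.

What are the molecules on each side? The pyrone is a six-membered ring of five carbons and one oxygen, with a carbonyl group beside the ring oxygen. In it, C8 carries the fluorine and is bonded to the carbonyl carbon, while C6 carries a hydrogen and is bonded to the ring oxygen. C1 and C3, each with a hydrogen, link C6 to C8. The alkyne has a methoxy group on C2 and a methyl group on C5. The product is a single bicyclic molecule: C8 and C6 are bridgeheads, linked by C5 and C2, by C3 and C1, and by the carbonyl carbon and the ring oxygen.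

Which bonds are new, and which are gone? C8-C5 forms, and C6-C2 forms; no bond breaks. C3-C1 rises to a double bond. C1-C6 drops to a single bond, and C8-C3 drops to a single bond. C5-C2, a triple bond in the alkyne, is a double bond in the product.

What now stands at the reacting atoms? The methyl-bearing C5 is bonded to the fluorine-bearing C8, and the methoxy-bearing C2 is bonded to C6, which bears the ring oxygen and a hydrogen.

By reaction energy is meant the difference between the separate, relaxed molecules of the two sides; the energies are electronic, in the gas phase; only the level of the energy changes: the geometries are those of B3LYP-D3(BJ)/def2-SVP. The reaction energy of this step is -43.7 kcal/mol at B3LYP-D3(BJ)/def2-SVP, -47.1 kcal/mol at ωB97M-V/def2-TZVP; the shift is -3.4 kcal/mol. Within the class, over 389 counted steps, the shift has a median of -2.1 kcal/mol, eight of ten from -3.2 kcal/mol to -1.2 kcal/mol; this step, one of those counted, lies under that span. On a further step of the class, the estimate of the reaction energy at ωB97M-V/def2-TZVP is the value at B3LYP-D3(BJ)/def2-SVP less 2.1 kcal/mol, allowing 1.1 kcal/mol, as far as that span reaches from the median; that margin is on the change of level alone. On this step: -43.7 kcal/mol less 2.1 kcal/mol gives -45.8 kcal/mol, against -47.1 kcal/mol at ωB97M-V/def2-TZVP; the difference, 1.3 kcal/mol, is outside the margin.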